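`C[S@:2](=O)[O:8][CH2:6][C:7](c1ccc([N+](=O)[O-])cc1)=[CH2:5]`

A methyl group and one oxo oxygen sit on the sulfur S2, and a para-nitrophenyl ring sits on C7, in the step `C[S@:2](=O)[O:8][CH2:6][C:7](c1ccc([N+](=O)[O-])cc1)=[CH2:5]>>C[S:2](=O)([CH2:5][C:7](c1ccc([N+](=O)[O-])cc1)=[CH2:6])=[O:8]`. The step drawn here, read from left to right, is a [2,3] rearrangement of an allyl sulfinate to an allyl sulfone.

How is the sulfur tied to the carbon chain in the reactant? S2 bears a third group, the oxygen O8, and it has no bond to carbon in the chain. O8 is bonded to the methylene carbon C6. C6 is bonded to C7, the carbon that bears the aryl ring, and C7 carries a double bond to the terminal methylene carbon C5. S2 is drawn as a stereocentre with a defined configuration.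

Which bonds must change? One bond forms and one breaks. The new bond C5-S2 joins the terminal carbon of the chain to sulfur, and C6-O8 breaks at the other end of the chain. At the saddle point the reacting atoms S2, O8, C6, C7 and C5 form a ring of five atoms.

What is new in the product? C7-C6 rises to a double bond, which makes C6 the terminal methylene carbon, and C5-C7 drops to a single bond. C5 is now a methylene carbon that bears sulfur. O8-S2 rises to a double bond, and S2 bears two oxo oxygens and two carbon groups, with no stereocentre left at sulfur as drawn.

Electronic energies in the gas phase, barriers from the reactant at its lowest located minimum; both levels on geometries from B3LYP-D3(BJ)/def2-SVP. At B3LYP/def2-SVP this step's barrier is 37.3 kcal/mol, at B3LYP-D3(BJ)/def2-SVP 36.1 kcal/mol: a move by -1.2 kcal/mol. In its class the 98 steps computed alike have a median move of -1.2 kcal/mol; the middle eight tenths reach from -2.2 kcal/mol to +0.3 kcal/mol: this step lies inside that span. The median move of the class, -1.2 kcal/mol, falls short of the allowance in size, so the allowance weighs more; the class's median added to the barrier at B3LYP/def2-SVP estimates the barrier at B3LYP-D3(BJ)/def2-SVP for a next step computed alike, 1.5 kcal/mol being the allowance: eight of ten or more of the counted steps lay inside. With nothing added this step's barriers at B3LYP/def2-SVP and at B3LYP-D3(BJ)/def2-SVP lie 1.2 kcal/mol apart; the class's median added gives a sum of 36.1 kcal/mol, 0.0 kcal/mol away: within the allowance. This step is one of the 98 steps counted.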